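The forecaster pictured `c1cc(OC)ccc1[C@H](NC(=O)C)c1[c:5](c(=O)cc(cc1)C(C)C)[O-:6].C[CH2:2][Br:8]>>CC(C)c1ccc([c:5](c(c1)=O)[O:6][CH2:2]C)[C@H](c1ccc(OC)cc1)NC(C)=O.[Br-:8]` as the anionic O6 attacking C2 from the back and expelling Br8. The change drawn is a halide displacement at carbon by an aryloxide.

What can be read off the drawing alone? In the substrate O6 bears the formal negative charge and is bonded to C5. In the bromoethane C2 is a methylene carbon, bonded to Br8 and to a methyl group. The ring of the substrate has seven atoms. The bond O6-C2 forms and the bond C2-Br8 breaks.

What would set the height of the barrier? The forecaster reasoned that the charge on O6 would be spread over both oxygens and the conjugated ring. It reasoned that O6 would then have little drive to attack. It expected the methyl group on C2 to add a further penalty. The forecaster argued that the barrier would be counted from an ion-dipole pair in a stabilised well. It expected a barrier above that of a simple phenoxide.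

And what would the saddle point look like? The forecaster thought that bromide would be a good leaving group but that the stabilised oxygen anion would be a poor donor. It concluded that the transition state should be fairly central or slightly late. It expected C2-Br8 to be stretched well beyond its reactant length and O6-C2 to be longer than in the product.

What do the numbers that answer these questions rest on? The source of the structures and energies is the neural network potential OrbMol v2. Barriers start from the complex of the two partners, as gas-phase electronic energy, save where noted.

How high is the climb, then? The calculation arrives at a 20.8 kcal/mol barrier; the blind guess of 22.0 kcal/mol for the barrier ended up 1.2 kcal/mol too high. The path started from a single starting conformer.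

GFN2-xTB yielded charges and Wiberg bond orders. What do the bonds look like at the transition state? Here the structure has an O6-C2 bond order of 0.33 at the transition state and a C2-Br8 bond order of 0.45, beside a C5-O6 bond order of 1.37.

The lengths remain to be checked, bond by bond. What separates C2 from Br8 in the reactant? The computed structure has C2-Br8 at 1.98 Å at the start of the path. The saddle point carries C2-Br8 measuring 2.56 Å at the saddle point. The guess of 2.40 Å for C2-Br8 ended up 0.16 Å too short.

And O6-C2? The product shows an O6-C2 separation of 1.47 Å at the product end. The transition state has O6-C2 measuring 2.00 Å in the transition structure. The forecast of 1.98 Å for O6-C2 was 0.02 Å too short. The potential imitates ωB97M-V with def2-TZVPD.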